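Bonds to make and break, read off `C1COC(/[CH:5]=[CH:2]/[CH:3]=[CH:4]\[CH:6]=[CH2:1])O1>>C1COC([C@H:5]2[CH2:1][CH:6]=[CH:4][CH:3]=[CH:2]2)O1`: C1-C5 is the one bond to make, and the set of bonds to break is empty. The step drawn here, read from left to right, is a 6 pi electrocyclic ring closure.

The reactant is an open-chain triene. Along the chain run C5, C2, C3, C4, C6 and C1, with double bonds drawn at C2-C5, C4-C3 and C1-C6 and single bonds drawn at C3-C2 and C6-C4. C2-C5 is drawn trans: the dioxolane ring and C3 lie on opposite sides of it. C4-C3 is drawn cis, with C2 and C6 on the same side. The two chain ends are the reacting termini. C1 is a bare methylene end, bonded to C6 and carrying two hydrogens. C5 carries one hydrogen and the substituent, a dioxolane ring of five atoms: two oxygens, two methylene carbons and an acetal carbon, which bears one hydrogen, both oxygens and the bond to C5. C2, C3, C4 and C6 each carry one hydrogen and nothing else.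

C1-C5 closes a ring of six carbons. C1-C6 drops to a single bond, C2-C5 drops to a single bond, and C4-C3 drops to a single bond. C6-C4 rises to a double bond, and C3-C2 rises to a double bond. In the product C1 is a ring methylene and C5 a ring carbon bonded to C1 and C2, bearing its hydrogen and the dioxolane ring, and drawn as a stereocentre. The dioxolane ring stays as drawn in the reactant, and every hydrogen stays on its carbon.

Electronic energies in the gas phase, barriers from the reactant at its lowest located minimum; both levels on geometries from B3LYP-D3(BJ)/def2-SVP. 31.3 kcal/mol at B3LYP/def2-SVP, 27.5 kcal/mol at B3LYP-D3(BJ)/def2-SVP: this step's barrier moves by -3.8 kcal/mol between the two. Among the 171 steps of its class computed alike the median move is -1.5 kcal/mol; between -3.3 kcal/mol and -1.0 kcal/mol lie eight of ten: this step lies under the lower end of that span. What to allow for on a next step of this class computed alike: 1.8 kcal/mol around the barrier at B3LYP/def2-SVP with the class's median added, as in eight of ten or more of these steps. For this step the sum is 29.8 kcal/mol and the barrier at B3LYP-D3(BJ)/def2-SVP 27.5 kcal/mol: 2.3 kcal/mol apart, outside the allowance.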